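`CO[c:3]1o[cH:6][cH:5][cH:8]1.Fc1ccc(C[CH:2]=[O:1])cc1`

The bonds to make are C6-C2 and C3-O1, and the step is this one: `CO[c:3]1o[cH:6][cH:5][cH:8]1.Fc1ccc(C[CH:2]=[O:1])cc1>>CO[C@:3]12O[C@H:6]([CH:5]=[CH:8]1)[C@H:2](Cc1ccc(F)cc1)[O:1]2`. The first partner, `CO[c:3]1[cH:8][cH:5][cH:6]o1`, is a furan ring with a methoxy group on C3. The second, `[O:1]=[CH:2]Cc1ccc(F)cc1`, is an aldehyde, with C2 double-bonded to O1 and a fluorinated benzyl group on C2. No bond breaks outright. C2-O1 drops to a single bond, C6-C5 drops to a single bond, C8-C3 drops to a single bond, and C5-C8 rises to a double bond. In the product, C3 carries three oxygen atoms, and C6 is tied to C2.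

The step drawn here, read from left to right, is a hetero-Diels-Alder reaction of a diene with a heterodienophile.

The calculation located the saddle point and the minima on both sides at B3LYP-D3(BJ)/def2-SVP. The transition state is endo, and its reacting atoms form a ring of six atoms. The energies at the other levels are single points on those structures. For anyone planning this reaction, two things are open. How high is the barrier, and how much does that number depend on the level it is quoted at?

A word on bookkeeping: what follows is electronic energy at B3LYP-D3(BJ)/def2-SVP in the gas phase, with each barrier counted from the separated molecules, wherever nothing else is named. Shifts come first, each counted against the geometry's own level. The dispersion term is the first thing to look at. At B3LYP-D3(BJ)/def2-SVP, in electronic energy, the D3(BJ) dispersion term lowers the barrier, counted from the separated molecules, by 8.4 kcal/mol. Next comes a different basis set, with the dispersion term left off: set against B3LYP-D3(BJ)/def2-SVP, B3LYP/6-31G(d)//B3LYP-D3(BJ)/def2-SVP raises the barrier, counted from the separated molecules, by 7.0 kcal/mol; both barriers are in electronic energy in the gas phase. Two levels built on other functionals are left. Set against B3LYP-D3(BJ)/def2-SVP, ωB97X-D/def2-SVP//B3LYP-D3(BJ)/def2-SVP raises the barrier, counted from the separated molecules, by 1.3 kcal/mol; both barriers are in electronic energy in the gas phase. The last single point has its own basis set too: set against B3LYP-D3(BJ)/def2-SVP, ωB97M-V/def2-TZVP//B3LYP-D3(BJ)/def2-SVP raises the barrier, counted from the separated molecules, by 2.4 kcal/mol; both barriers are in electronic energy in the gas phase.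

Now the barriers themselves, in that order of levels. The starting point is an 11.2 kcal/mol barrier above the separated molecules, in electronic energy at B3LYP-D3(BJ)/def2-SVP in the gas phase. Next in line, the calculation gives a 19.6 kcal/mol barrier above the separated molecules, in electronic energy at B3LYP/def2-SVP//B3LYP-D3(BJ)/def2-SVP in the gas phase. The third level has an 18.2 kcal/mol barrier above the separated molecules, in electronic energy at B3LYP/6-31G(d)//B3LYP-D3(BJ)/def2-SVP in the gas phase. The fourth assigns this saddle point a 12.5 kcal/mol barrier above the separated molecules, in electronic energy at ωB97X-D/def2-SVP//B3LYP-D3(BJ)/def2-SVP in the gas phase. The fifth of the levels has a 13.6 kcal/mol barrier above the separated molecules, in electronic energy at ωB97M-V/def2-TZVP//B3LYP-D3(BJ)/def2-SVP in the gas phase.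

What about the two ends of the step: does the product lie below the starting materials? The geometry's own level has a reaction energy of -2.8 kcal/mol between the separate, relaxed molecules of the two sides, in electronic energy at B3LYP-D3(BJ)/def2-SVP in the gas phase. Next in line stands a reaction energy of 5.2 kcal/mol between the separate, relaxed molecules of the two sides, in electronic energy at B3LYP/def2-SVP//B3LYP-D3(BJ)/def2-SVP in the gas phase. Then comes a reaction energy of 3.1 kcal/mol between the separate, relaxed molecules of the two sides, in electronic energy at B3LYP/6-31G(d)//B3LYP-D3(BJ)/def2-SVP in the gas phase. The fourth level has a reaction energy of -7.1 kcal/mol between the separate, relaxed molecules of the two sides, in electronic energy at ωB97X-D/def2-SVP//B3LYP-D3(BJ)/def2-SVP in the gas phase. The fifth has a reaction energy of -7.1 kcal/mol between the separate, relaxed molecules of the two sides, in electronic energy at ωB97M-V/def2-TZVP//B3LYP-D3(BJ)/def2-SVP in the gas phase.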